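In the drawing `CC(=O)O/[CH:5]=[CH:3]/[CH:7]=[CH2:2].C[C:9](c1ccco1)=[S:1]>>CC(=O)O[C@H:5]1[CH:3]=[CH:7][CH2:2][C@:9](C)(c2ccco2)[S:1]1` the bonds to make are C2-C9 and C5-S1. As drawn, from left to right, this step is a hetero-Diels-Alder reaction of a diene with a thiocarbonyl compound.

On the left stand two separate molecules. The first is a butadiene chain that runs C5, C3, C7, C2, with drawn double bonds at C3-C5 and C2-C7. C5, at one end of the chain, carries an acetoxy group through the ester's single-bonded oxygen, along with one hydrogen. C2, at the other end, is a methylene end with two hydrogens. C3 and C7 each carry one hydrogen. The second molecule is the thiocarbonyl compound, in which C9 holds S1 by a double bond. C9 also bears a methyl group and a furan ring, attached through the ring carbon adjacent to the furan oxygen.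

On the right stands one molecule, a six-membered ring of S1, C5, C3, C7, C2 and C9, with sulfur as its one heteroatom. No pair of bonded atoms comes apart here; what is gone is double bonds. C9-S1 drops to a single bond. C3-C5 drops to a single bond, and C2-C7 does too, while C7-C3 rises to a double bond inside the ring. C5 now has sulfur and the acetoxy oxygen on the same carbon, plus its hydrogen. C9 has sulfur, C2, the methyl group and the furan ring, and no hydrogen. C2 stays a methylene, now between C7 and C9. C5 and C9 are both drawn as stereocentres.

One set of geometries, optimised at B3LYP-D3(BJ)/def2-SVP, serves both levels; the comparison is of electronic energies in the gas phase; a reaction energy is the difference between the separate, relaxed molecules of the two sides. For this step the calculation gives a reaction energy of -28.4 kcal/mol at B3LYP-D3(BJ)/def2-SVP and of -23.1 kcal/mol at B3LYP-D3(BJ)/def2-TZVP, a shift of +5.3 kcal/mol. For this class (160 counted steps), the median shift is +5.4 kcal/mol and eight of ten fall between +4.4 kcal/mol and +6.3 kcal/mol; this step is among those counted and lies inside that span. As to a further step of the class, the reaction energy at B3LYP-D3(BJ)/def2-TZVP is estimated as the one at B3LYP-D3(BJ)/def2-SVP plus 5.4 kcal/mol, give or take 1.0 kcal/mol, that span's farthest reach from its median; what the margin covers is the shift's spread among the counted steps, not the error of either level. This step by the rule: -28.4 kcal/mol plus 5.4 kcal/mol comes to -23.0 kcal/mol; the calculation at B3LYP-D3(BJ)/def2-TZVP has -23.1 kcal/mol; the difference, 0.1 kcal/mol, is inside the margin; without the median shift the two values lie 5.3 kcal/mol apart. With the geometries unchanged, a better level, ωB97M-V/def2-TZVP, gives this step a reaction energy of -34.6 kcal/mol.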